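What sits on the reacting atoms, as drawn in `n1ccccc1C(N(C[CH:7]=[CH2:5])c1ccc(Br)c([c:1]1)OC)=O>>N1(C[C@H:7]([CH2:5])[c:1]2c(OC)c(Br)ccc21)C(=O)c1ncccc1`? C1 is the aryl carbon that carries the unpaired electron. One neighbour in the ring bears the methoxy group and the other bears the amide nitrogen. That nitrogen also carries the pyridine carbonyl group and the allyl group, whose inner alkene carbon is C7 and whose terminal methylene is C5. As drawn, the step is an attack of an aryl radical on an allyl group that closes a five-membered ring.

What must change? C7-C1 forms and C5-C7 becomes single, leaving the unpaired electron on C5.

What might one foresee from the structures alone? The forecaster reasoned that an aryl radical would be very reactive. It expected the new sigma bond to be far stronger than the alkene pi bond lost. The forecaster pictured an early transition state with a long forming bond. The forecaster expected the ring to hold that bond somewhat shorter than in an unconstrained addition. The forecaster thought the short tether would put the barrier slightly above that of a simple intermolecular aryl addition.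

So what does the saddle point look like? The calculation shows C7-C1 of length 2.25 Å in the transition state, against a C7-C1 distance of 1.52 Å at the product end. Turning to the forming bond, the blind forecast of 2.27 Å for C7-C1 at the saddle point turned out 0.02 Å too long. And the alkene bond? The optimised structures show C5-C7 at 1.33 Å at the reactant end of the path, a C5-C7 distance of 1.35 Å at the saddle point and a C5-C7 distance of 1.48 Å at the product end of the path.

How high is the barrier? One convention comes before any figure: counting starts at the starting minimum, with gas-phase electronic energy. The neural network potential OrbMol v2 produced coordinates and energies. The closure has a barrier of 4.2 kcal/mol. The blind forecast of 6.0 kcal/mol for the barrier turned out 1.8 kcal/mol too high. A single initial conformer underlies the barrier.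

Where does the step end? The closure comes with a -31.8 kcal/mol reaction energy between the minima at either end. The potential stands in for ωB97M-V with def2-TZVPD.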